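Two groups flank the triple bond in the reaction drawn as `C1[CH:3]=[CH:9][CH:2]=[CH:5]1.CC(=O)[C:7]#[C:6]c1ccccc1>>CC(=O)[C:7]1=[C:6](c2ccccc2)[C@@H:5]2C[C@H:3]1[CH:9]=[CH:2]2`: an acetyl group sits on C7 and a phenyl group on C6. In the other partner, `[CH:9]1=[CH:3]C[CH:5]=[CH:2]1`, the diene ends C3 and C5 each carry one hydrogen and are joined through a methylene carbon, while their neighbours C9 and C2 are linked by the central bond of the diene. Two bonds form, C3-C7 and C5-C6. C9-C2 rises to a double bond, and C3-C9 and C2-C5 each drop to a single bond. C7-C6, drawn triple in the alkyne, is drawn double in the product, which holds a six-membered ring bridged by the methylene carbon.

As drawn, from left to right, this step is a Diels-Alder reaction with an alkyne as the dienophile. Turning an acyl group about its bond to the alkyne carbon can give more than one saddle point, and only one of them is given here, so its barrier is not shown to be the lowest; in a check of twelve reactions of ester and ketone alkynes (b3lyp-d3bj with def2-svp, three starts each, one group turned) two or three were found, the next about as high as the lowest on ten.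

From these structures the forecaster reasoned that the acetyl group would lower the empty orbital of the alkyne and improve its match with the diene. It thought that the phenyl group would add some polarization. It expected some cost in bending the linear alkyne and its two substituents toward the diene. The forecaster judged that the ends of the five-membered diene would already be held in the reactive geometry. On balance a barrier at the low end of the range for diene and alkyne pairs was expected. The forecaster argued that two strong sigma bonds would replace two pi bonds of the partners. It expected a strongly exothermic reaction from that exchange.

The question now is how high the saddle point lies. For that question, unless something else is named, an energy here is an electronic energy at ωB97M-V/def2-TZVP on geometries from B3LYP-D3(BJ)/def2-SVP in the gas phase and a barrier is counted from the separated molecules. For the bare electronic energy the calculation gives a barrier of 16.6 kcal/mol at ωB97M-V/def2-TZVP//B3LYP-D3(BJ)/def2-SVP in the gas phase, in electronic energy, above the separated molecules. The blind forecast of 18.0 kcal/mol for the barrier in electronic energy above the separated molecules at ωB97M-V/def2-TZVP//B3LYP-D3(BJ)/def2-SVP in the gas phase lies 1.4 kcal/mol over the calculated value and counts as a hit.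

Each further kind of energy quotes the same saddle point differently. Zero-point energy comes next, with a barrier of 17.9 kcal/mol at ωB97M-V/def2-TZVP//B3LYP-D3(BJ)/def2-SVP in the gas phase, in electronic energy with zero-point energy, above the separated molecules. Enthalpy brings a barrier of 17.4 kcal/mol at ωB97M-V/def2-TZVP//B3LYP-D3(BJ)/def2-SVP in the gas phase, in enthalpy, above the separated molecules. The harmonic free energy brings a barrier of 30.5 kcal/mol at ωB97M-V/def2-TZVP//B3LYP-D3(BJ)/def2-SVP in the gas phase, in free energy (harmonic, 1 atm), above the separated molecules. Treating the low modes after Grimme yields a barrier of 31.1 kcal/mol at ωB97M-V/def2-TZVP//B3LYP-D3(BJ)/def2-SVP in the gas phase, in free energy (low modes after Grimme, 1 atm), above the separated molecules.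

The standard state of a free energy for dissolved species is the reference at which each species is counted, a fixed gas pressure or a fixed molarity. With the molar standard state, the harmonic treatment yields a barrier of 28.6 kcal/mol at ωB97M-V/def2-TZVP//B3LYP-D3(BJ)/def2-SVP in the gas phase, in free energy (harmonic, 1 M), above the separated molecules. The low modes after Grimme, in that same state, yield a barrier of 29.3 kcal/mol at ωB97M-V/def2-TZVP//B3LYP-D3(BJ)/def2-SVP in the gas phase, in free energy (low modes after Grimme, 1 M), above the separated molecules.

The count can also start elsewhere: at the complex of the two partners, the minimum at the reactant end of the path. From that zero the electronic energy gives a barrier of 21.9 kcal/mol at ωB97M-V/def2-TZVP//B3LYP-D3(BJ)/def2-SVP in the gas phase, in electronic energy, above the complex of the two partners. The harmonic free energy gives a barrier of 25.1 kcal/mol at ωB97M-V/def2-TZVP//B3LYP-D3(BJ)/def2-SVP in the gas phase, in free energy (harmonic, 1 atm), above the complex of the two partners. The molar standard state gives a barrier of 25.1 kcal/mol at ωB97M-V/def2-TZVP//B3LYP-D3(BJ)/def2-SVP in the gas phase, in free energy (harmonic, 1 M), above the complex of the two partners. The low modes after Grimme give a barrier of 24.1 kcal/mol at ωB97M-V/def2-TZVP//B3LYP-D3(BJ)/def2-SVP in the gas phase, in free energy (low modes after Grimme, 1 atm), above the complex of the two partners.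

How far apart do the two zeros lie? Counted from the complex of the two partners the barrier in electronic energy at B3LYP-D3(BJ)/def2-SVP in the gas phase is 7.3 kcal/mol higher than counted from the separated molecules. Keep basis-set superposition in mind: with a double-zeta basis, partners that sit close use each other's basis functions, so the complex and the saddle point both come out a few kcal/mol too low relative to the separated molecules.

Now the product side. The blind forecast of -45.0 kcal/mol for the reaction energy in electronic energy between the separate, relaxed molecules of the two sides at ωB97M-V/def2-TZVP//B3LYP-D3(BJ)/def2-SVP in the gas phase lies 8.6 kcal/mol under the calculated value. The step has a -36.4 kcal/mol reaction energy at ωB97M-V/def2-TZVP//B3LYP-D3(BJ)/def2-SVP in the gas phase, in electronic energy, between the separate, relaxed molecules of the two sides. Its path has a -31.1 kcal/mol reaction energy at ωB97M-V/def2-TZVP//B3LYP-D3(BJ)/def2-SVP in the gas phase, in electronic energy, between the minima at the two ends of the path. That path also has a -30.1 kcal/mol reaction energy at B3LYP-D3(BJ)/def2-SVP in the gas phase, in electronic energy, between the minima at the two ends of the path.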